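Student: Which bonds have to change in `COC(=O)[C:2]1=[CH:1][C@@H:3]2[C@@](C)(Br)C[C@H:8]1[O:5][C:9]2=O>>COC(=O)[C:2]1=[CH:8]C[C@](C)(Br)[CH:3]=[CH:1]1.O=[C:9]=[O:5]`, and what does the step come to?

Tutor: Two bonds have to break, C3-C9 and C8-O5, and these two cut a bridge out of the reactant. As drawn, from left to right, this step is a retro-Diels-Alder loss of carbon dioxide from the bicyclic adduct of a 2-pyrone and an alkene. Let us read the left side slowly. The reactant is a bicyclic lactone: a six-membered carbocycle holds C1, C2, C3 and C8, and C3 and C8 are also joined through a two-atom bridge of C9 and O5. C9 is the carbonyl carbon of the lactone, and O5 is its ring oxygen. C2 carries the methyl ester group. The ring carbon bonded to C3 carries a methyl group and a bromine atom, and a methylene links that carbon to C8.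

The right side holds two molecules. One is carbon dioxide, made of C9, O5 and the carbonyl oxygen of the lactone; O5-C9 rises to a double bond. The other is a six-membered carbocycle with a diene in it: C3-C1 rises to a double bond, C2-C8 rises to a double bond, and C1-C2 drops to a single bond. No bond on the right joins two atoms that stand apart on the left. Each of C3 and C8 is a stereocentre on the left; on the right each is a ring alkene carbon with one hydrogen.

In this class one molecule becomes two; everything here is at B3LYP-D3(BJ)/def2-SVP in the gas phase, the geometries and harmonic frequencies too; both reaction energies are taken between the separate, relaxed molecules of the two sides, the reactant side's energy being taken off the product side's; each species counts as an ideal gas at 1 atm, 298.15 K. This step's reaction energy is -7.7 kcal/mol in electronic energy and -23.0 kcal/mol in free energy: a correction of -15.3 kcal/mol. The entropy term alone comes to -13.0 kcal/mol: two molecules move and turn freely where one did, and what was vibration is now free motion; beside the entropy term stands -2.3 kcal/mol of zero-point energy and thermal enthalpy. Leaving the class aside and counting all 8,144 computed steps in which one molecule becomes two, none larger than 24 non-hydrogen atoms, the median correction is -15.1 kcal/mol, four in five from -17.1 kcal/mol to -13.3 kcal/mol; a step of an unknown class can go by this: take 15.1 kcal/mol off its electronic reaction energy, give or take 2.0 kcal/mol. The margin is too narrow for some kinds of splitting, though, which take off about 18 kcal/mol. For the 384 steps counted in this class alone the correction has a median of -15.2 kcal/mol and spans -15.6 kcal/mol to -14.8 kcal/mol in four cases of five; this step lies inside that range. To estimate the reaction energy in free energy of a further step of this class, take 15.2 kcal/mol off its electronic reaction energy and allow 0.4 kcal/mol (how far that range reaches from its median); the margins told here describe the correction's spread, not the reaction energy's accuracy. This step by the coarser rule: -22.8 kcal/mol, against -23.0 kcal/mol from the calculation, a gap of 0.2 kcal/mol, inside that rule's margin of 2.0 kcal/mol. By the class's median, -7.7 kcal/mol less 15.2 kcal/mol, the estimate for this step is -22.9 kcal/mol: a gap of 0.1 kcal/mol to the computed -23.0 kcal/mol, inside the class's margin of 0.4 kcal/mol; on this step the class's rule is the closer of the two.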